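Here is the reaction I am looking at, `O=[C:5]([CH:1]=[N+:7]=[N-:3])[CH2:9]CCc1ccccc1>>[N:3]#[N:7].O=[C:5]=[CH:1][CH2:9]CCc1ccccc1`: which bonds have to change, and how high is the barrier?

Start with the bonds that have to be made and broken. C9-C1 forms, C9-C5 breaks and C1-N7 breaks. Two other bonds stay in place: C5-C1 rises to a double bond and N7-N3 rises to a triple bond.

Now put atoms to those labels. C1 is the diazo carbon, which bears one hydrogen. N7 is the middle nitrogen of the diazo group, with a formal plus charge, and N3 is the terminal nitrogen, with a formal minus charge. C5 is the carbonyl carbon, bonded to oxygen, to C1 and to C9. C9 is a methylene carbon, the head of a chain of three methylene groups that ends in a phenyl ring.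

Count the bonds at C1 as drawn: one to hydrogen, one to C5 and a double bond to N7. In the product it has one to hydrogen, one to C9 and a double bond to C5. At C5 the drawing starts with a double bond to oxygen and single bonds to C1 and C9; it ends with two double bonds, one to oxygen and one to C1. So C9 moves from C5 across to C1, and it carries the whole chain and the phenyl ring with it. N7 and N3 leave as a molecule of nitrogen, `N#N`, and what remains is the ketene `O=[C:5]=[CH:1][CH2:9]CCc1ccccc1`. The carbon-oxygen bond is a double bond on both sides of the arrow, and the hydrogen on C1 stays on C1. All of this is one step, with one saddle point between the diazo ketone `[N-]=[N+]=CC(=O)CCCc1ccccc1` and the two products. How high does that saddle point stand above the reactant?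

No structure was relaxed in a solvent: each number there rests on single points at the gas-phase geometries and is set against the gas phase; energies are electronic, at B3LYP-D3(BJ)/def2-SVP, the barrier counted from the minimum at the reactant end of the path; 0.5 kcal/mol or less counts as about the same. The calculation gives this step a barrier of 43.6 kcal/mol in the gas phase. For acetonitrile, the conductor-like model lowers the barrier by 0.6 kcal/mol; SMD raises it by 0.2 kcal/mol: the second counts as about the same as in the gas phase. For toluene, the conductor-like model lowers the barrier by 0.4 kcal/mol; SMD raises it by 0.8 kcal/mol: the first counts as about the same as in the gas phase. In the conductor-like model the barrier comes out about the same in acetonitrile and in toluene: 0.2 kcal/mol apart. Charges are IAO charges. The labelled atoms are the diazo carbon C1, the carbonyl carbon C5, the methylene carbon C9 and the two nitrogens N7 and N3, and at them C9-C1 forms, C9-C5 breaks, C1-N7 breaks, C5-C1 rises to a double bond and N7-N3 rises to a triple bond. The labelled atoms bear 0.36 e less charge, whatever its sign, at the transition state than at the reactant end of the path. Take 100 steps computed alike whose labelled atoms bear over 0.10 e less charge, signs aside, at the transition state: acetonitrile in the conductor-like model lowers the barrier in 31 of them, leaves it about the same in 36 and raises it in 33; this step is among the 31 with the lower barrier; in SMD acetonitrile leaves this step's barrier about the same. B3LYP-D3(BJ)/def2-SVP puts this step's gas-phase barrier too high: on the same geometries ωB97M-V/def2-TZVP gives 33.2 kcal/mol.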